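In `Fc1cccc([C:1]#[N+:2][O-:5])c1.COC(=O)[C:3]#[C:8]C(F)(F)F>>COC(=O)[c:3]1[o:5][n:2][c:1](-c2cccc(F)c2)[c:8]1C(F)(F)F`, two bonds have to be made, C1-C8 and O5-C3, and C1-N2 and C8-C3 each drop to a double bond.

As drawn, from left to right, this step is a 1,3-dipolar cycloaddition of a nitrile oxide to an alkyne.

On the left stand two molecules. The first is the nitrile oxide, a chain of three atoms in which C1 is joined to N2 by a triple bond and N2 is joined to O5 by a single bond. N2 carries a formal plus charge and O5 a formal minus charge. C1 bears a benzene ring, and that ring has a fluorine meta to C1. The second molecule is an alkyne with a triple bond between C3 and C8. C3 bears a methyl ester group, attached through its carbonyl carbon, and C8 bears a trifluoromethyl group.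

On the right stands a single molecule, an isoxazole, built on a ring of five atoms in the order O5, N2, C1, C8, C3. As drawn, every atom from both partners is still present, and nothing breaks outright. The formal charges of the left side are gone, and the product is a neutral molecule with no formal charge on any atom. The drawing pairs the oxygen O5 with the ester-bearing carbon and C1 with the trifluoromethyl-bearing carbon. In the finished ring, the ester group therefore sits on the carbon next to the ring oxygen, and the trifluoromethyl group sits on the carbon between the two former alkyne and nitrile oxide ends, C3 and C1.

The comparison is of electronic energies in the gas phase; the two levels differ in how the energy is computed, not in the structures: the geometries are those of B3LYP-D3(BJ)/def2-SVP; a reaction energy is the difference between the separate, relaxed molecules of the two sides.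

This step's reaction energy reads -83.8 kcal/mol at B3LYP-D3(BJ)/def2-SVP and -76.1 kcal/mol at B3LYP-D3(BJ)/def2-TZVP, a shift of +7.7 kcal/mol.

For this class (231 counted steps), the median shift is +6.5 kcal/mol, with eight of ten between +5.4 kcal/mol and +7.7 kcal/mol; this step is among those counted and lies at the upper end of that span.

On a further step of the class, add 6.5 kcal/mol to its reaction energy at B3LYP-D3(BJ)/def2-SVP to estimate the one at B3LYP-D3(BJ)/def2-TZVP, usually to within 1.2 kcal/mol, as far as that span reaches from the median; that margin is on the change of level alone.

On this step: -83.8 kcal/mol plus 6.5 kcal/mol gives -77.3 kcal/mol; the value computed at B3LYP-D3(BJ)/def2-TZVP is -76.1 kcal/mol; the two values lie 1.2 kcal/mol apart, inside the margin.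

How often such an estimate holds was counted on some computed cases of the class; for further cases it may hold less often.

On the same geometries the more reliable ωB97M-V/def2-TZVP gives this step a reaction energy of -87.8 kcal/mol.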